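On seeing `Fc1ccccc1[C:9]#[N+:8][S-:2].C[CH:7]=[CH2:3]>>C[C@H:7]1[S:2][N:8]=[C:9](c2ccccc2F)[CH2:3]1`, the forecaster thought of a fragile dipole meeting an alkene with mild activation.

The step drawn here, read from left to right, is a 1,3-dipolar cycloaddition of a nitrile sulfide to an alkene.

Partner A is `Fc1ccccc1[C:9]#[N+:8][S-:2]`, which bears S2, N8 and C9, and partner B is `[CH2:3]=[CH:7]C`, which bears C3 and C7. Two bonds form, C9-C3 and S2-C7. The methyl group sits on C7, and the fluorinated benzene ring sits on C9. The product `C[C@@H]1CC(c2ccccc2F)=NS1` holds a five-membered ring.

How far apart should the two pairs of atoms stand at the saddle point? The forecaster reasoned that C9-C3 would join harder atoms and would be short in the product, so it expected a tight contact there. The forecaster argued that S2 would be a large, diffuse atom and that C7 would be the more substituted carbon, so it expected a distinctly longer contact at that end.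

Where on the path should the saddle point lie? The forecaster judged that the step would be strongly exothermic, since two new bonds and a ring would arise from a fragile dipole. It concluded that the transition state should stand early.

And how hard should the climb be? The forecaster reasoned that a methyl group would give the alkene only mild activation. A barrier above those of dipoles meeting electron-poor alkenes should result, but it should stay well below that of a typical forbidden step. The forecaster assumed that the fluorine on the ring would slightly lower the dipole's unoccupied orbital.

What does the calculation find along the path? The path runs in one stage.

The carbon-carbon contact comes next. The optimised structure has C9-C3 measuring 2.24 Å at the transition state. The forecast of 2.20 Å for C9-C3 was 0.04 Å too short, which counts as a hit.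

At the sulfur end, the computed saddle point has S2-C7 measuring 2.78 Å. The forecast of 2.62 Å for S2-C7 was 0.16 Å too short.

The ring of the product closes with C9-C3 measuring 1.53 Å at the product end of the path and S2-C7 measuring 1.86 Å.

How far have the bonds come at the saddle point? By bond order is meant the Wiberg bond order in the IAO basis, by charge the IAO charge, at B3LYP-D3(BJ)/def2-SVP. The new contacts carry a bond order of 0.29 for C9-C3 at the transition state and a bond order of 0.24 for S2-C7. The old framework shows a bond order of 2.11 for C9-N8 and a bond order of 1.65 for C3-C7. C9-C3 has covered 30% of the way to its product bond order, and S2-C7 has covered 25% of the way to its product bond order. The two forming bonds have made 27% of their change in bond order on average, with a synchronicity of 0.92 at the transition state. The blind forecast that the transition state would be early holds: the saddle point is early.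

What crosses between the partners on the way up? The computed structure has a net charge of -0.01 e on partner A at the transition state and a net charge of 0.01 e on partner B at the transition state. As for the frontier orbitals, the gap from the HOMO of partner A to the LUMO of partner B at B3LYP-D3(BJ)/def2-SVP, 6.3 eV, is larger than the gap from the HOMO of partner B to the LUMO of partner A at B3LYP-D3(BJ)/def2-SVP, 4.9 eV.

What does the step cost? Barriers are counted from the complex of the two partners; unless something else is named they are given in electronic energy, in the gas phase, at ωB97M-V/def2-TZVP//B3LYP-D3(BJ)/def2-SVP. Between the ends of the path the calculation has a reaction energy in electronic energy between the minima at the two ends of the path at ωB97M-V/def2-TZVP//B3LYP-D3(BJ)/def2-SVP in the gas phase that comes to -45.6 kcal/mol.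

Distortion and interaction are the next question. The 14.8 kcal/mol of electronic energy to distort partner A, the 5.0 kcal/mol of electronic energy to distort partner B and the electronic interaction energy of -14.4 kcal/mol between them add up to the barrier of 5.4 kcal/mol in electronic energy above the separated molecules at B3LYP-D3(BJ)/def2-SVP in the gas phase.

The climb to the saddle point comes out as a barrier in electronic energy above the complex of the two partners at ωB97M-V/def2-TZVP//B3LYP-D3(BJ)/def2-SVP in the gas phase that comes to 14.6 kcal/mol. The blind forecast of 15.0 kcal/mol for the barrier in electronic energy above the complex of the two partners at ωB97M-V/def2-TZVP//B3LYP-D3(BJ)/def2-SVP in the gas phase was 0.4 kcal/mol too high, which counts as a hit.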